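`[CH:9]#[N+:2][CH2-:5].N#C[C:4]1=[CH:3]CCC1`

Bonds to make: C9-C4 and C5-C3, both new carbon-carbon bonds, in `[CH:9]#[N+:2][CH2-:5].N#C[C:4]1=[CH:3]CCC1>>N#C[C@:4]12CCC[C@H:3]1[CH2:5][N:2]=[CH:9]2`. The step drawn here, read from left to right, is a 1,3-dipolar cycloaddition of a nitrile ylide to an alkene.

Now the two molecules, atom by atom. The ylide `[CH:9]#[N+:2][CH2-:5]` is a chain of three heavy atoms, C9, N2 and C5. C9 carries one hydrogen and is drawn triply bonded to N2. N2 bears the formal positive charge. C5 is a methylene end and bears the formal negative charge. These three hydrogens are its whole substitution: the ylide has no other group on either end.

The alkene `N#C[C:4]1=[CH:3]CCC1` is a ring of five carbons with its double bond between C4 and C3. C4 bears the cyano group and a ring methylene, and it has no hydrogen. C3 bears one hydrogen and a ring methylene. Three ring methylene carbons link C3 back round to C4, so the alkene is trisubstituted, and the two alkene carbons differ: one holds the cyano group, the other a hydrogen.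

The pairing as drawn: the methine end C9 goes to the cyano-bearing C4, and the methylene end C5 goes to the hydrogen-bearing C3. C4-C3 drops to a single bond. Nothing breaks outright: C4 stays attached to C3, and C5 stays attached to N2. On the ylide side, N2 ends up doubly bonded to C9, and the formal charges are gone from the drawing.

The product `N#C[C@@:4]12[CH:9]=[N:2][CH2:5][C@@H:3]1CCC2` is a neutral bicycle, a cyclic imine. C4, C3, C5, N2 and C9 make up a new five-membered ring, and this ring shares C4-C3 with the old carbocycle, itself now saturated. In the product C4 is a quaternary carbon, bonded to the cyano carbon, C9, C3 and a ring methylene. C3 is bonded to its hydrogen, C5, C4 and a ring methylene. C5 is a methylene between C3 and N2, and C9 is the imine carbon, still with its hydrogen, between N2 and C4. The cyano group sits on C4 on both sides of the arrow, and both C4 and C3 are drawn as stereocentres in the product.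

How far a bond has come means the share that it has made of its change in Wiberg bond order between the path's two ends; energies are electronic, at B3LYP-D3(BJ)/def2-SVP, in the gas phase, counted from the complex of the two partners. The barrier comes to 8.7 kcal/mol, the reaction energy to -60.7 kcal/mol. The saddle point has C9-C4 at 2.48 Å (bond order 0.19) and C5-C3 at 2.39 Å (bond order 0.27). 24%: so far, on the mean, the two forming bonds have come at the saddle point; over 166 steps of the class, computed alike, the median is 23%, and the middle eight tenths run from 17% to 27%: this step lies inside that span. Up to a reaction energy of -61.9 kcal/mol, their median, these steps make up the more downhill half, with saddle points at a median of 22%; the other half at 24%: in this class the bonds have come less far at the saddle points of the more downhill steps; this step is of the less downhill half. Three classes, computed alike and ordered by their median reaction energies, each with that median and, behind it, the median of how far the bonds have come at its saddle points: this step's class, 166 steps: -61.9 kcal/mol, 23%; a retro-Diels-Alder loss of an alkene from a bicyclooctadiene to an arene, 43 steps: -10.3 kcal/mol, 50%; a [1,5]-sigmatropic hydrogen shift, 508 steps: -3.4 kcal/mol, 49%. For steps of this kind the more reliable ωB97M-V/def2-TZVP puts the reaction energy about 8 kcal/mol lower than B3LYP-D3(BJ)/def2-SVP does, which would make it about -69 kcal/mol for this step. At ωB97M-V/def2-TZVP the median reaction energy for this step's class would be about -70 kcal/mol in place of -61.9 kcal/mol.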